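How high is the barrier on the way to this five-membered ring, and where on the path does it lie?

Let us start from the bonds that have to be made and broken, which you can read off the labels in the reaction as drawn: `C/[N+:4]([CH2-:1])=[CH:5]/C.C/[CH:2]=[CH:3]/OC(F)(F)F>>C[N:4]1[CH2:1][C@H:2](C)[C@@H:3](OC(F)(F)F)[C@H:5]1C`. Two bonds form: C5-C3 and C1-C2. None is drawn as broken outright, but two double bonds change: C5-N4 drops to a single bond, and C3-C2 drops to a single bond. No atom leaves either partner, so every atom of both molecules ends up in the one product.

Now take the partners one at a time. In the left one, N4 carries a methyl group and the positive charge, and it stands between two carbons: C1 is a methylene end with the negative charge, and C5 is joined to N4 by the double bond and carries a methyl group of its own. In the right one, C2 and C3 share the double bond; C2 carries a methyl group, and C3 carries an oxygen that bears the trifluoromethyl group. Walk round the product and you meet N4, C1, C2, C3 and C5 in turn, and C5 is joined back to N4, so a ring of five atoms closes. The methyl groups stay on N4, C2 and C5, and the oxygen stays on C3.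

As drawn, from left to right, this step is a 1,3-dipolar cycloaddition of an azomethine ylide to an alkene. The transition state here is endo, with the methyl group on the alkene as the reference.

Before we put numbers on it, two conventions. The level is B3LYP-D3(BJ)/def2-SVP in the gas phase, the energies are given in electronic energy and a barrier is counted from the complex of the two partners, unless something else is named. Bond orders are Wiberg bond orders in the IAO basis.

The path runs in one stage. Keep your eye on C5 and C3, and on C1 and C2: at 25% of the stretch of the path in which the bonds change, the electronic energy at B3LYP-D3(BJ)/def2-SVP in the gas phase is 5.9 kcal/mol above the complex of the two partners, with C5-C3 at 2.63 Å (bond order 0.17), C1-C2 at 2.52 Å (0.19).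

Now your question. Where does the transition state lie? The transition state lies at 35% of the stretch of the path in which the bonds change. And how high is it? The calculation gives a 6.6 kcal/mol barrier at B3LYP-D3(BJ)/def2-SVP in the gas phase, in electronic energy, above the complex of the two partners. Right beside it stands a 9.1 kcal/mol barrier at ωB97M-V/def2-TZVP//B3LYP-D3(BJ)/def2-SVP in the gas phase, in electronic energy, above the complex of the two partners.

How far have the two forming bonds come at that point? The two forming bonds have made 26% of their change in bond order at the transition state, on average: by that measure (under 40% early, over 60% late) it is early; where it lies on the way, in per cent of the stretch, is another measure.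

Read C5-C3 and C1-C2 once more: at 97% of the stretch of the path in which the bonds change, the electronic energy at B3LYP-D3(BJ)/def2-SVP in the gas phase is 44.6 kcal/mol below the complex of the two partners, with C5-C3 at 1.75 Å (bond order 0.89), C1-C2 at 1.61 Å (0.95). At 97% of that stretch the path is not yet at its end: the energy there lies 16.9 kcal/mol above the minimum at the product end of the path. The step comes out at a reaction energy of -61.5 kcal/mol at B3LYP-D3(BJ)/def2-SVP in the gas phase, in electronic energy, between the minima at the two ends of the path.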